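`CNC(C)(C)[NH:2][CH:8]=O.C[CH3:6]`

The nitrogen N2 of `CNC(C)(C)[NH:2][CH:8]=O` carries a hydrogen, the formyl carbon C8 and a neighbouring carbon that holds two methyl groups and a methylamino group. That neighbouring carbon bears two nitrogens, N2 and the methylamino nitrogen. C8 bears its carbonyl oxygen and one hydrogen, and N2-C8 is the amide bond of this formamide. The partner `C[CH3:6]` is ethane: C6 carries a methyl group, two hydrogens and the named hydrogen H6, and the molecule holds carbon and hydrogen alone.

The step as drawn is `CNC(C)(C)[NH:2][CH:8]=O.C[CH3:6]>>C[CH2:6][CH:8]=O.CNC(C)(C)[NH2:2]`. The steps classed with this one are steps that start from two molecules, taken from a public data set and computed anew; they share one pattern of bonds with it: a carbon-carbon bond forms, a hydrogen-nitrogen bond forms, a carbon-hydrogen bond breaks and a carbon-nitrogen bond breaks. The sorting looks at the changing bonds and at which of them share an atom, at nothing beyond in the molecules; the members hold up to 10 non-hydrogen atoms.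

Which bonds change, and between which atoms? C6-C8 forms and N2-H6 forms, while H6-C6 breaks and N2-C8 breaks. Ethane gives up H6 from C6 to N2, and C8 exchanges N2 for C6 as its partner. Each of the four reacting atoms has a share in two of these bonds.

What shape do the reacting atoms take at the saddle point? There N2, C8, C6 and H6 make up a ring of four atoms.

What is new in the products? `C[CH2:6][CH:8]=O` is the aldehyde propanal: C8 now bears the ethyl group. `CNC(C)(C)[NH2:2]` is a diamine: N2 now bears the former H6 in place of the formyl group, as a primary amino group on the carbon that also holds the methylamino group.

Gas phase, electronic energies, barriers from the separated molecules; the geometries come from B3LYP-D3(BJ)/def2-SVP. This step's barrier is 85.2 kcal/mol at B3LYP/def2-SVP and 78.2 kcal/mol at B3LYP-D3(BJ)/def2-SVP: it moves by -7.0 kcal/mol. The class's own record, 130 steps computed alike: a median move of -6.1 kcal/mol, eight of ten from -7.7 kcal/mol to -4.8 kcal/mol: this step lies inside that span. For a next step of this class computed alike, add the class's median to its barrier at B3LYP/def2-SVP and allow 1.6 kcal/mol either way for the barrier at B3LYP-D3(BJ)/def2-SVP: of the steps counted, eight of ten or more bear that out. This step's own barriers, 85.2 kcal/mol at B3LYP/def2-SVP and 78.2 kcal/mol at B3LYP-D3(BJ)/def2-SVP, differ by 7.0 kcal/mol; the class's median added gives a sum of 79.1 kcal/mol, 0.9 kcal/mol away: within the allowance. The 130 steps counted include this step.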